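A: Start with the ring as drawn, `CC(C)(C)[C:3]1=[C:9](C=O)[C:8](=[O:6])[C:7](=[O:2])[O:1]1`. It has five atoms: O1, C3, C9, C8 and C7. C7 carries the carbonyl oxygen O2 and stands between the ring oxygen O1 and C8. C8 carries the carbonyl oxygen O6. C3, on the far side of O1, bears the tert-butyl group, and its double-bond partner C9 bears the formyl group.

B: Those are the groups. Which atoms leave the ring, and what stays behind?

A: The whole step as drawn is `CC(C)(C)[C:3]1=[C:9](C=O)[C:8](=[O:6])[C:7](=[O:2])[O:1]1>>CC(C)(C)[C:3]([C:9](C=O)=[C:8]=[O:6])=[O:1].[C-:7]#[O+:2]`.

B: So how do you name it?

A: As drawn, from left to right, this step is a loss of carbon monoxide from a furan-2,3-dione to an alpha-oxoketene.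

B: Go through the bonds.

A: O1-C7 breaks and C7-C8 breaks, so C7 departs with O2 and the ring is gone. On the remaining chain, O1-C3 rises to a double bond, C8-C9 rises to a double bond, and C9-C3 drops to a single bond; in the departing carbon monoxide, C7-O2 rises to a triple bond.

B: Three things are open. How high is the saddle point above the reactant, what is the reaction energy between the two sides, and how far does each number differ from level to level?

A: The saddle point and the minima on both sides were optimised at B3LYP-D3(BJ)/def2-SVP. Every other level here is a single point on those geometries.

B: Take the level of the geometries to begin with.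

A: What follows is electronic energy at B3LYP-D3(BJ)/def2-SVP in the gas phase, with each barrier counted from the reactant at its lowest located minimum, wherever nothing else is named. The calculation has a barrier that comes to 30.2 kcal/mol in electronic energy above the reactant at its lowest located minimum at B3LYP-D3(BJ)/def2-SVP in the gas phase. Between the two sides it has a reaction energy of 19.6 kcal/mol in electronic energy between the separate, relaxed molecules of the two sides at B3LYP-D3(BJ)/def2-SVP in the gas phase.

B: Now keep the basis set and change the name in front of it. What comes out at ωB97X-D/def2-SVP?

A: The saddle point stands at a barrier that comes to 35.3 kcal/mol in electronic energy above the reactant at its lowest located minimum at ωB97X-D/def2-SVP//B3LYP-D3(BJ)/def2-SVP in the gas phase. For the two sides there is a reaction energy of 20.9 kcal/mol in electronic energy between the separate, relaxed molecules of the two sides at ωB97X-D/def2-SVP//B3LYP-D3(BJ)/def2-SVP in the gas phase. From B3LYP-D3(BJ)/def2-SVP to ωB97X-D/def2-SVP//B3LYP-D3(BJ)/def2-SVP the barrier, counted from the reactant at its lowest located minimum, rises by 5.1 kcal/mol; both barriers are in electronic energy in the gas phase.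

B: And with the basis set changed as well, at ωB97X-D/def2-TZVP?

A: The single point on those structures yields a barrier that comes to 31.6 kcal/mol in electronic energy above the reactant at its lowest located minimum at ωB97X-D/def2-TZVP//B3LYP-D3(BJ)/def2-SVP in the gas phase. The two sides stand apart by a reaction energy of 13.8 kcal/mol in electronic energy between the separate, relaxed molecules of the two sides at ωB97X-D/def2-TZVP//B3LYP-D3(BJ)/def2-SVP in the gas phase. From B3LYP-D3(BJ)/def2-SVP to ωB97X-D/def2-TZVP//B3LYP-D3(BJ)/def2-SVP the barrier, counted from the reactant at its lowest located minimum, rises by 1.4 kcal/mol; both barriers are in electronic energy in the gas phase.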